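When someone quotes "the barrier" of this step, which number do they mean?

Let us start with the ring of atoms in which the bonds change, and read it off the reaction as drawn: `FC(F)(F)c1ccc([C:8]([O:5][CH2:4][CH:9]=[CH2:3])=[NH:1])cc1>>FC(F)(F)c1ccc([C:8](=[O:5])[NH:1][CH2:3][CH:9]=[CH2:4])cc1`. Walk along the left-hand structure from the nitrogen: N1 is double-bonded to C8, C8 carries O5, O5 carries C4, C4 is joined to C9, and C9 is double-bonded to the end carbon C3. That chain has six atoms, and joining C3 back to N1 closes the ring. The benzene ring that bears the trifluoromethyl group hangs on C8, and none of its bonds changes as drawn.

Now compare the right-hand structure. N1-C3 forms and O5-C4 breaks. C8-O5 rises to a double bond, N1-C8 drops to a single bond, C4-C9 rises to a double bond, and C9-C3 drops to a single bond. As drawn, from left to right, this step is a [3,3]-sigmatropic rearrangement of an allylic imidate to an amide (the Overman type). At the saddle point, the six atoms of the ring lie roughly as in the chair form of cyclohexane.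

Your question now splits into three smaller ones. How high does that saddle point stand? From which point is the height counted? What becomes of the number when the level of theory changes?

Take the height with one fixed convention. Unless the sentence names something else, read every energy as electronic energy at ωB97M-V/def2-TZVP on geometries from B3LYP-D3(BJ)/def2-SVP in the gas phase and every barrier as measured from the reactant at its lowest located minimum. With that convention in place, the calculation gives the step a barrier of 38.9 kcal/mol at ωB97M-V/def2-TZVP//B3LYP-D3(BJ)/def2-SVP in the gas phase, in electronic energy, above the reactant at its lowest located minimum.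

Now the starting point. The path itself has a minimum at its reactant end, and that minimum is a starting point of its own. The same saddle point has a barrier of 32.9 kcal/mol at ωB97M-V/def2-TZVP//B3LYP-D3(BJ)/def2-SVP in the gas phase, in electronic energy, above the minimum at the reactant end of the path.

Next, keep the structures and change the method. Level after level on the same structures (the saddle point and the minima on both sides, from B3LYP-D3(BJ)/def2-SVP), the barrier in electronic energy above the reactant at its lowest located minimum in the gas phase reads 34.4 kcal/mol at B3LYP-D3(BJ)/def2-SVP, 33.3 kcal/mol at B3LYP-D3(BJ)/def2-TZVP, 38.8 kcal/mol at ωB97X-D/6-311+G(d,p), 39.5 kcal/mol at ωB97X-D/def2-TZVP and 38.9 kcal/mol at ωB97M-V/def2-TZVP. Some of these can be held against the level on which the geometries were obtained. Taking that level as the reference, from B3LYP-D3(BJ)/def2-SVP to B3LYP-D3(BJ)/def2-TZVP//B3LYP-D3(BJ)/def2-SVP the barrier, counted from the reactant at its lowest located minimum, falls by 1.1 kcal/mol; both barriers are in electronic energy in the gas phase. Turning to the next comparison, from B3LYP-D3(BJ)/def2-SVP to ωB97X-D/6-311+G(d,p)//B3LYP-D3(BJ)/def2-SVP the barrier, counted from the reactant at its lowest located minimum, rises by 4.4 kcal/mol; both barriers are in electronic energy in the gas phase. One more comparison: from B3LYP-D3(BJ)/def2-SVP to ωB97X-D/def2-TZVP//B3LYP-D3(BJ)/def2-SVP the barrier, counted from the reactant at its lowest located minimum, rises by 5.1 kcal/mol; both barriers are in electronic energy in the gas phase.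

Last, where does the step lead? It ends at the amide `[CH2:4]=[CH:9][CH2:3][NH:1][C:8](=[O:5])c1ccc(C(F)(F)F)cc1`, in which C8 carries O5 as a carbonyl oxygen and N1 carries the allyl chain through C3. The step has a -27.4 kcal/mol reaction energy at B3LYP-D3(BJ)/def2-SVP in the gas phase, in electronic energy, between the minima at the two ends of the path. It also has a -24.2 kcal/mol reaction energy at ωB97M-V/def2-TZVP//B3LYP-D3(BJ)/def2-SVP in the gas phase, in electronic energy, between the minima at the two ends of the path.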